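Let us start with what the drawing gives us. On one side we have `N#C[C:8]#[N+:1][O-:7]`: a linear chain in which C8 carries a cyano group, N1 bears the formal positive charge and O7 the formal negative one. On the other side we have `COC(=O)[C:3](F)=[CH2:5]`: an alkene whose carbon C3 holds both a fluorine and a methyl ester group, while C5 is a plain methylene end.

Now we look at the product, `COC(=O)[C@:3]1(F)[C:8](C#N)=[N:1][O:7][CH2:5]1`. C8 is joined to C3, and O7 is joined to C5, so two bonds form, C8-C3 and O7-C5, and a five-membered heterocycle results. Within it C8-N1 drops to a double bond and C3-C5 drops to a single bond. C3 ends up as a stereocentre with four different neighbours: fluorine, the ester carbon, C8 and C5. At the saddle point the reacting atoms form a ring of five atoms, and the ester carbonyl group is s-cis to the reacting C3-C5 double bond.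

The saddle point and the minima on both sides were optimised at B3LYP-D3(BJ)/def2-SVP in the gas phase; each other level is a single point on those geometries. What do we want to know, then? How high is the barrier at the geometry's own level? What does each of the other levels give for the same saddle point? And how far does each one stand from the first?

Before any energy goes on the board, we fix our convention: unless something else is named, an energy here is an electronic energy at B3LYP-D3(BJ)/def2-SVP in the gas phase, and a barrier is counted from the separated molecules.

For the climb itself, the optimisation level yields a barrier in electronic energy above the separated molecules at B3LYP-D3(BJ)/def2-SVP in the gas phase that comes to 11.8 kcal/mol. We take the others name by name. Next on the board is a barrier in electronic energy above the separated molecules at M06-2X/6-31G(d)//B3LYP-D3(BJ)/def2-SVP in the gas phase that comes to 14.8 kcal/mol. Then we write down a barrier in electronic energy above the separated molecules at PBE0-D3(BJ)/def2-SVP//B3LYP-D3(BJ)/def2-SVP in the gas phase that comes to 12.2 kcal/mol. With the other basis set we obtain a barrier in electronic energy above the separated molecules at PBE0-D3(BJ)/def2-TZVP//B3LYP-D3(BJ)/def2-SVP in the gas phase that comes to 13.8 kcal/mol.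

Now the reaction energies, in the same order. The calculation finds a reaction energy in electronic energy between the separate, relaxed molecules of the two sides at B3LYP-D3(BJ)/def2-SVP in the gas phase that comes to -37.0 kcal/mol. Beside it we put a reaction energy in electronic energy between the separate, relaxed molecules of the two sides at M06-2X/6-31G(d)//B3LYP-D3(BJ)/def2-SVP in the gas phase that comes to -48.6 kcal/mol. Then comes a reaction energy in electronic energy between the separate, relaxed molecules of the two sides at PBE0-D3(BJ)/def2-SVP//B3LYP-D3(BJ)/def2-SVP in the gas phase that comes to -43.6 kcal/mol, and under it a reaction energy in electronic energy between the separate, relaxed molecules of the two sides at PBE0-D3(BJ)/def2-TZVP//B3LYP-D3(BJ)/def2-SVP in the gas phase that comes to -42.1 kcal/mol.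

That leaves the shifts of the barrier against the geometry's own level. Going from B3LYP-D3(BJ)/def2-SVP to M06-2X/6-31G(d)//B3LYP-D3(BJ)/def2-SVP, in electronic energy in the gas phase, raises the barrier, counted from the separated molecules, by 3.0 kcal/mol. Going from B3LYP-D3(BJ)/def2-SVP to PBE0-D3(BJ)/def2-SVP//B3LYP-D3(BJ)/def2-SVP, in electronic energy in the gas phase, moves the barrier, counted from the separated molecules, by 0.4 kcal/mol, which counts as about the same. Going from B3LYP-D3(BJ)/def2-SVP to PBE0-D3(BJ)/def2-TZVP//B3LYP-D3(BJ)/def2-SVP, in electronic energy in the gas phase, raises the barrier, counted from the separated molecules, by 1.9 kcal/mol.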